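In `C[C:5]([O:9][CH2:4][C:2](c1ccoc1)=[CH2:6])=[S:3]>>C[C:5](=[O:9])[S:3][CH2:6][C:2](c1ccoc1)=[CH2:4]`, the bond S3-C6 has to form and the bond O9-C4 has to break. Around these two, C5-O9 rises to a double bond and S3-C5 drops to a single bond, while C4-C2 rises to a double bond and C2-C6 drops to a single bond. The five-membered ring on C2 and the methyl group on C5 stay as drawn. The step drawn here, read from left to right, is a concerted [3,3] rearrangement of an O-allylic thiono compound to the S-allylic thiolo compound. The atoms S3, C5, O9, C4, C2 and C6 are the reacting atoms, and at the transition state they form a ring of six atoms, a chair. How high does this saddle point stand above the reactant? Does its height stay one number when the kind of energy changes, and where does the count begin?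

What follows is electronic energy at ωB97M-V/def2-TZVP on geometries from B3LYP-D3(BJ)/def2-SVP in the gas phase wherever nothing else is named, with each barrier counted from the reactant at its lowest located minimum. Starting from the bare electronic energy, the calculation finds a barrier in electronic energy above the reactant at its lowest located minimum at ωB97M-V/def2-TZVP//B3LYP-D3(BJ)/def2-SVP in the gas phase that comes to 34.9 kcal/mol. Next in the sequence comes a barrier in electronic energy with zero-point energy above the reactant at its lowest located minimum at ωB97M-V/def2-TZVP//B3LYP-D3(BJ)/def2-SVP in the gas phase that comes to 32.9 kcal/mol. The same saddle point then shows a barrier in enthalpy above the reactant at its lowest located minimum at ωB97M-V/def2-TZVP//B3LYP-D3(BJ)/def2-SVP in the gas phase that comes to 32.9 kcal/mol.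

The free energy of activation is the difference in Gibbs free energy between the transition state and the starting structure, at a given temperature and standard state. With the harmonic treatment, the step has a barrier in free energy (harmonic, 1 atm) above the reactant at its lowest located minimum at ωB97M-V/def2-TZVP//B3LYP-D3(BJ)/def2-SVP in the gas phase that comes to 33.3 kcal/mol. Going from electronic energy to free energy (harmonic, 1 atm) at B3LYP-D3(BJ)/def2-SVP in the gas phase lowers the barrier, counted from the reactant at its lowest located minimum, by 1.6 kcal/mol. The other standard state gives a barrier in free energy (harmonic, 1 M) above the reactant at its lowest located minimum at ωB97M-V/def2-TZVP//B3LYP-D3(BJ)/def2-SVP in the gas phase that comes to 33.3 kcal/mol. The treatment of the low modes comes next, with a barrier in free energy (low modes after Grimme, 1 atm) above the reactant at its lowest located minimum at ωB97M-V/def2-TZVP//B3LYP-D3(BJ)/def2-SVP in the gas phase that comes to 33.2 kcal/mol. Its counterpart for the other standard state is a barrier in free energy (low modes after Grimme, 1 M) above the reactant at its lowest located minimum at ωB97M-V/def2-TZVP//B3LYP-D3(BJ)/def2-SVP in the gas phase that comes to 33.2 kcal/mol.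

One molecule reacts here, and the count begins on that molecule. The minimum at the reactant end of the path is a starting point of its own, and from it the step has a barrier in electronic energy above the minimum at the reactant end of the path at ωB97M-V/def2-TZVP//B3LYP-D3(BJ)/def2-SVP in the gas phase that comes to 34.9 kcal/mol.

The step has a reaction energy of -12.0 kcal/mol in electronic energy between the minima at the two ends of the path at ωB97M-V/def2-TZVP//B3LYP-D3(BJ)/def2-SVP in the gas phase. The path has a reaction energy of -10.4 kcal/mol in electronic energy between the minima at the two ends of the path at B3LYP-D3(BJ)/def2-SVP in the gas phase.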